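`C=[C:4]1[C:6](=O)C[C:5](C)=[C:8]1O`

The bonds of this step change in a ring of four atoms at the saddle point, C4, C6, C5 and C8: `C=[C:4]1[C:6](=O)C[C:5](C)=[C:8]1O>>C=[C:4]=[C:8](O)[C:5]1(C)C[C:6]1=O`. Sorted by what happens to the bonds, this step stands with steps that start from one molecule, from two public data sets, recomputed at one level, in which likewise a carbon-carbon bond forms, a carbon-carbon bond breaks, a carbon-carbon single bond becomes a double bond and a carbon-carbon double bond becomes a single bond. The class takes in which changing bonds share an atom and leaves out all else in a structure; in size the members go up to 10 non-hydrogen atoms. The reactant is a five-membered carbocycle whose ring atoms are, in order, C4, C6, a methylene carbon, C5 and C8. C4 carries an exocyclic methylene group through a double bond and has single bonds to C6 and C8. C6 is a ketone carbonyl carbon, bonded to C4 and to the ring methylene carbon. C5 carries a methyl group and is bonded to the ring methylene carbon; its double bond goes to C8. C8 carries a hydroxyl group. In the ring, C6 and C5 are linked through the methylene carbon alone on one side and through C4 and C8 on the other. In this step C6-C5 forms as a new bond and C6-C4 breaks, while C8-C4 rises to a double bond and C8-C5 drops to a single bond. The product is a cyclopropanone: its new three-membered ring holds C5, C6 and the methylene carbon, with C6 as the carbonyl carbon. C5 now bears four carbon neighbours, among them C8 outside the ring. C4 now bears two double bonds, to its methylene carbon and to C8, and is the middle atom of an allene. Both barriers count from the minimum at the reactant end of the path, at B3LYP-D3(BJ)/def2-SVP, with geometries and harmonic frequencies of that level, as an ideal gas at 298.15 K and 1 atm; in this class one molecule passes through the saddle point. Three terms lead from the electronic barrier to the free energy of activation: zero-point energy, thermal enthalpy, and minus the temperature times the entropy, each as a change. The electronic barrier of this step, 90.4 kcal/mol, becomes 87.4 kcal/mol in free energy: the correction amounts to -3.0 kcal/mol. One molecule keeps its translation and nearly all its rotation: the entropy term alone comes to -0.4 kcal/mol. The class is counted over 812 steps: their median correction is -2.1 kcal/mol, and four in five of them fall between -3.8 kcal/mol and -0.1 kcal/mol; the step told here lies inside that range. For a further step of the class: its electronic barrier less 2.1 kcal/mol, margin 2.0 kcal/mol: enough in at least four of five counted steps. Applied here the rule yields 88.3 kcal/mol, the calculation 87.4 kcal/mol; that leaves 0.9 kcal/mol, which is inside the margin.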